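What do these two molecules bring to the reacting atoms, and which bonds change? Take the drawing first: in `C/[N+:2]([CH2-:7])=[CH:8]/C#N.FC(F)(F)[CH:1]=[CH2:5]>>C[N:2]1[CH2:7][CH2:5][C@H:1](C(F)(F)F)[C@@H:8]1C#N`, C8 carries a cyano group and C1 a trifluoromethyl group, while C7 and C5 are methylene ends. As drawn, from left to right, this step is a 1,3-dipolar cycloaddition of an azomethine ylide to an alkene.

Let us go through it patiently. One molecule, `[CH2-:7]/[N+:2](C)=[CH:8]\C#N`, is the chain C7, N2, C8: N2 bears a methyl group and a positive formal charge, C7 bears the negative formal charge, and a double bond joins N2 to C8, which also holds one hydrogen. The other molecule, `[CH2:5]=[CH:1]C(F)(F)F`, is an alkene whose double bond joins C1, with its one hydrogen, to C5. On the right stands one neutral molecule, `C[N:2]1[CH2:7][CH2:5][C@H:1](C(F)(F)F)[C@@H:8]1C#N`, a five-membered ring containing one nitrogen. Two bonds are new: C8-C1 and C7-C5. C1-C5 drops to a single bond, and the link from N2 to C8 is drawn single as well. No bond breaks, and both formal charges are gone. C1 and C8 each have four different neighbours in the product, and each is drawn with a set configuration.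

Electronic energies in the gas phase are used throughout; only the level of the energy changes: the geometries are those of B3LYP-D3(BJ)/def2-SVP; by reaction energy is meant the difference between the separate, relaxed molecules of the two sides. For this step the calculation gives a reaction energy of -50.0 kcal/mol at B3LYP/def2-SVP and of -57.2 kcal/mol at B3LYP-D3(BJ)/def2-SVP: the reaction energy shifts by -7.2 kcal/mol. Among the 449 steps counted for this class, the shift has its median at -8.0 kcal/mol; -9.3 kcal/mol to -6.5 kcal/mol holds eight of ten; among those counted, this step lies inside that span. Given a further step of the class, the reaction energy at B3LYP-D3(BJ)/def2-SVP is estimated as the one at B3LYP/def2-SVP less 8.0 kcal/mol, usually to within 1.5 kcal/mol, as far as that span reaches from the median; it is the shift's spread that the margin measures: how near either level comes to the true value is another matter. Applied to this step, the rule turns -50.0 kcal/mol into -58.0 kcal/mol (less 8.0 kcal/mol), against -57.2 kcal/mol at B3LYP-D3(BJ)/def2-SVP; 0.8 kcal/mol apart, inside the margin.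

How often such an estimate holds was counted on some computed cases of the class; for further cases it may hold less often.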